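Start with the groups on the reacting atoms. In the diene `[CH2:2]=[CH:5]/[CH:9]=[CH:3]/OC(C)=O` the acetoxy group sits on C3, at one end of the chain C3, C9, C5, C2, and C2 is a plain methylene end. In the dienophile `[CH2:8]=[CH:7]C(=O)OC` the methyl ester group sits on C7, and C8 is again a methylene end.

Which bonds must change to reach `COC(=O)[C@@H:7]1[CH2:8][CH2:2][CH:5]=[CH:9][C@H:3]1OC(C)=O`? C2-C8 forms and C3-C7 forms, so the two carbons that bear the substituents become neighbours in a cyclohexene. C5-C9 rises to a double bond, while C2-C5, C9-C3 and C8-C7 each drop to a single bond. At the saddle point the reacting atoms form a ring of six, in the exo shape, with the carbonyl group of the methyl ester s-cis to the C8-C7 double bond.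

How high should the climb be? The forecaster reasoned that the acetoxy oxygen pushes electron density along the diene and that the ester pulls density from the dienophile. It reasoned that the two partners are electronically paired, so the barrier should lie in the usual range for such a cycloaddition. For the reaction energy, the forecaster argued that two pi bonds are traded for two sigma bonds, and it expected a normal release for a cyclohexene.

A convention comes before any energy: unless something else is named, an energy here is an electronic energy at ωB97M-V/def2-TZVP on geometries from B3LYP-D3(BJ)/def2-SVP in the gas phase, and a barrier is counted from the separated molecules.

For this saddle point the calculation finds a barrier of 14.3 kcal/mol in electronic energy above the separated molecules at ωB97M-V/def2-TZVP//B3LYP-D3(BJ)/def2-SVP in the gas phase. The blind forecast of 15.5 kcal/mol for the barrier in electronic energy above the separated molecules at ωB97M-V/def2-TZVP//B3LYP-D3(BJ)/def2-SVP in the gas phase was 1.2 kcal/mol too high, which counts as a hit.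

What lies on the product side? The blind forecast of -40.0 kcal/mol for the reaction energy in electronic energy between the separate, relaxed molecules of the two sides at ωB97M-V/def2-TZVP//B3LYP-D3(BJ)/def2-SVP in the gas phase was 7.5 kcal/mol too high.

From where else can the climb be counted? The two partners form a complex on the way in, and from that minimum the same saddle point stands at a barrier of 18.6 kcal/mol in electronic energy above the complex of the two partners at ωB97M-V/def2-TZVP//B3LYP-D3(BJ)/def2-SVP in the gas phase.

At the level of the geometries themselves, counted from the complex of the two partners the barrier in electronic energy at B3LYP-D3(BJ)/def2-SVP in the gas phase is 7.3 kcal/mol higher than counted from the separated molecules. Keep basis-set superposition in mind: with a double-zeta basis, partners that sit close use each other's basis functions, so the complex and the saddle point both come out a few kcal/mol too low relative to the separated molecules.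

What do the other levels make of the same geometries? Side by side, on the geometries optimised at B3LYP-D3(BJ)/def2-SVP, the saddle point's and those of the minima on both sides, the barrier in electronic energy above the separated molecules in the gas phase comes to 6.2 kcal/mol at B3LYP-D3(BJ)/def2-SVP, 11.5 kcal/mol at B3LYP-D3(BJ)/def2-TZVP, 13.2 kcal/mol at M06-2X/def2-TZVP and 14.3 kcal/mol at ωB97M-V/def2-TZVP.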